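The reactant `CO[C@@]1(C)C[C@@H:2]2[N:6]=[N:1][C@@:8]1(C)[N:9]=[N:7]2` is a bicyclic cage with two bridgehead carbons, C2 and C8. C8 bears a methyl group, and its neighbour in the carbon bridge is a carbon that bears a methoxy group and a second methyl group. C2 bears a hydrogen, and its neighbour in that bridge is a methylene group. Three bridges join the two bridgeheads: the two-carbon bridge just described, the azo bridge of N6 and N1, and the azo bridge of N7 and N9. C2 is bonded to N6 and N7, and C8 is bonded to N1 and N9. Each of the three bridges holds two atoms, so each ring of the cage has six members.

The reaction as drawn is `CO[C@@]1(C)C[C@@H:2]2[N:6]=[N:1][C@@:8]1(C)[N:9]=[N:7]2>>CO[C@@]1(C)C[CH:2]=[N:6][N:1]=[C:8]1C.[N:7]#[N:9]`. The step drawn here, read from left to right, is a retro-Diels-Alder loss of dinitrogen from the bicyclic adduct of an azine and an alkene. C8-N9 breaks and N7-C2 breaks. N9-N7 rises to a triple bond, and these two atoms leave as dinitrogen. C8-N1 and C2-N6 each rise to a double bond, and N6-N1 drops to a single bond. C2 keeps its hydrogen and C8 keeps its methyl group. The ring that remains holds C2, N6, N1, C8 and the two carbons of the carbon bridge. The carbon with the methoxy group changes none of its bonds.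

From these structures one would expect a strongly exothermic step, with the cage opened, a triple bond formed in dinitrogen and a conjugated azine appearing. The forecaster concluded that the transition state should come early. The forecaster expected the two carbon-nitrogen bonds to be only modestly stretched at that point. The forecaster pictured the leaving bridge needing little elongation before N9-N7 would begin to shorten toward a triple bond. The two breaking bonds were not expected to be equivalent. The forecaster argued that the methyl group on C8 would stabilise a developing electron deficiency there and would weaken C8-N9 from the outset. The bond at C2 should lag slightly, with only a hydrogen on that carbon. C8-N9 should then be the first of the two to change, ahead of N7-C2. The forecaster expected no intermediate and a path that would run in one stage through a single transition state. The step should be among the easier pericyclic fragmentations. The forecaster reasoned that the cage and the conjugation gained in the azine should lower the barrier further.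

Two conventions come in at this stage. For the energies, the level is B3LYP-D3(BJ)/def2-SVP in the gas phase and the energies are given in electronic energy, unless something else is named; a barrier is counted from the minimum at the reactant end of the path. For the bonds, the charges are IAO charges and the bond orders are of Wiberg's kind, in the IAO basis.

Where along the path does the highest point stand? The transition state lies at 29% of the stretch of the path in which the bonds change. How far have the two breaking bonds come at that saddle point? 29% into the stretch of the path in which the bonds change, the electronic energy at B3LYP-D3(BJ)/def2-SVP in the gas phase stands at 8.8 kcal/mol above the minimum at the reactant end of the path; C8-N9 is 1.81 Å long (bond order 0.55), N7-C2 is 1.81 Å long (0.57). C8-N9 and N7-C2 are about equally far along at the transition state. The next thing to read is the place on the path where each breaking bond stands at the midpoint of its change. C8-N9 reaches half of its change at 34% of the stretch of the path in which the bonds change, and N7-C2 reaches half of its change at 35% of that stretch. Now the sequence: the blind forecast that C8-N9 would change before N7-C2 along the path does not hold: along the path C8-N9 and N7-C2 change together. As for the place of the saddle point, the forecast that the transition state would be early does not hold: judged by how far the bond changes have come, the transition state is central. The forecast that the path would run in one stage holds: along the path the bonds change in one stage.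

How high is the saddle point? The climb amounts to a barrier of 8.8 kcal/mol in electronic energy above the minimum at the reactant end of the path at B3LYP-D3(BJ)/def2-SVP in the gas phase. Beside it stands a barrier of 11.7 kcal/mol in electronic energy above the minimum at the reactant end of the path at ωB97M-V/def2-TZVP//B3LYP-D3(BJ)/def2-SVP in the gas phase. On the height, the blind forecast of 24.0 kcal/mol for the barrier in electronic energy above the minimum at the reactant end of the path at B3LYP-D3(BJ)/def2-SVP in the gas phase lies 15.2 kcal/mol over the calculated value.

Beyond the saddle point, the same two bonds are the ones to look at. 74% into the stretch of the path in which the bonds change, the electronic energy at B3LYP-D3(BJ)/def2-SVP in the gas phase stands at 10.7 kcal/mol below the minimum at the reactant end of the path; C8-N9 is 2.23 Å long (bond order 0.12), N7-C2 is 2.27 Å long (0.11). The point at 74% of that stretch is not the path's end: its energy stands 25.3 kcal/mol above the minimum at the product end of the path. The step has a reaction energy in electronic energy between the minima at the two ends of the path at B3LYP-D3(BJ)/def2-SVP in the gas phase that comes to -36.0 kcal/mol.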